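What is the barrier of the step below, and how far does that number depend on the way it is quoted?

The sulfine `C/[CH:2]=[S+:1]/[O-:3]` has a methyl group and a hydrogen on C2, which is double-bonded to S1; S1 carries the positive formal charge and bears O3 with the negative one. The alkene `CC(C)(C)C(=O)[CH:4]=[CH2:8]` has a pivaloyl group, a carbonyl capped by tert-butyl, on C4, and C8 is its unsubstituted methylene end. The drawn product `CC(C)(C)C(=O)[C@H:4]1[C@H:2](C)[S:1][O:3][CH2:8]1` is a five-membered ring of S1, O3, C8, C4 and C2, with the methyl group still on C2 and the pivaloyl group still on C4. C2-C4 and O3-C8 are the new bonds. C2-S1 drops to a single bond, and C4-C8 drops to a single bond. The reacting atoms of the transition state form a ring of five atoms, in an exo arrangement, with the pivaloyl carbonyl group s-cis to the reacting C4-C8 double bond.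

The step drawn here, read from left to right, is a 1,3-dipolar cycloaddition of a sulfine (a thiocarbonyl oxide) to an alkene.

From these structures the forecaster reasoned that the sulfine would be a fragile, high-energy dipole. It thought the conjugated ketone would activate the alkene toward addition. The forecaster expected a barrier somewhat above the easiest cases, since bonding O3 to the terminal carbon C8 should be the less favourable closure. A strongly downhill step was expected, since a weak carbon-sulfur pi bond and the alkene pi bond would give way to two new bonds in a five-membered ring. The charge separation of the dipole should be relieved as well.

The level is ωB97M-V/def2-TZVP//B3LYP-D3(BJ)/def2-SVP in the gas phase and the energies are given in electronic energy, unless something else is named; a barrier is counted from the separated molecules. The calculation gives a 16.6 kcal/mol barrier in electronic energy above the separated molecules at ωB97M-V/def2-TZVP//B3LYP-D3(BJ)/def2-SVP in the gas phase. The blind forecast of 18.0 kcal/mol for the barrier in electronic energy above the separated molecules at ωB97M-V/def2-TZVP//B3LYP-D3(BJ)/def2-SVP in the gas phase was 1.4 kcal/mol too high, which counts as a hit.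

The same saddle point can be quoted at other levels, with its geometry kept: the barrier in electronic energy above the separated molecules in the gas phase, always with the saddle point and the minima on both sides as optimised at B3LYP-D3(BJ)/def2-SVP, comes to 5.4 kcal/mol at B3LYP-D3(BJ)/def2-SVP, 14.2 kcal/mol at B3LYP-D3(BJ)/def2-TZVP, 12.6 kcal/mol at PBE0-D3(BJ)/def2-TZVP, 10.3 kcal/mol at ωB97X-D/def2-SVP and 16.6 kcal/mol at ωB97M-V/def2-TZVP. Keeping the functional, set against B3LYP-D3(BJ)/def2-SVP, B3LYP-D3(BJ)/def2-TZVP//B3LYP-D3(BJ)/def2-SVP raises the barrier, counted from the separated molecules, by 8.8 kcal/mol, both in electronic energy in the gas phase. Changing the functional as well, set against B3LYP-D3(BJ)/def2-SVP, PBE0-D3(BJ)/def2-TZVP//B3LYP-D3(BJ)/def2-SVP raises the barrier, counted from the separated molecules, by 7.2 kcal/mol, both in electronic energy in the gas phase. Changing the functional alone, set against B3LYP-D3(BJ)/def2-SVP, ωB97X-D/def2-SVP//B3LYP-D3(BJ)/def2-SVP raises the barrier, counted from the separated molecules, by 4.9 kcal/mol, both in electronic energy in the gas phase.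

Solvent models come last. Going from the gas phase to a conductor-like polarizable continuum model of acetonitrile at B3LYP-D3(BJ)/def2-SVP, in electronic energy, raises the barrier, counted from the separated molecules, by 2.8 kcal/mol, and going from the gas phase to the SMD (solvation model based on density) continuum model of acetonitrile at B3LYP-D3(BJ)/def2-SVP, in electronic energy, raises the barrier, counted from the separated molecules, by 2.1 kcal/mol. In the second solvent, going from the gas phase to a conductor-like polarizable continuum model of toluene at B3LYP-D3(BJ)/def2-SVP, in electronic energy, raises the barrier, counted from the separated molecules, by 1.5 kcal/mol, and going from the gas phase to the SMD (solvation model based on density) continuum model of toluene at B3LYP-D3(BJ)/def2-SVP, in electronic energy, raises the barrier, counted from the separated molecules, by 1.5 kcal/mol.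

The answer closes on where the step leads. The path has a reaction energy in electronic energy between the minima at the two ends of the path at ωB97M-V/def2-TZVP//B3LYP-D3(BJ)/def2-SVP in the gas phase that comes to -28.2 kcal/mol. Its geometry level gives a reaction energy in electronic energy between the minima at the two ends of the path at B3LYP-D3(BJ)/def2-SVP in the gas phase that comes to -32.5 kcal/mol. The separated molecules give a reaction energy in electronic energy between the separate, relaxed molecules of the two sides at ωB97M-V/def2-TZVP//B3LYP-D3(BJ)/def2-SVP in the gas phase that comes to -34.6 kcal/mol. The blind forecast of -30.0 kcal/mol for the reaction energy in electronic energy between the separate, relaxed molecules of the two sides at ωB97M-V/def2-TZVP//B3LYP-D3(BJ)/def2-SVP in the gas phase was 4.6 kcal/mol too high.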